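`O=[C:2]1[CH2:4][CH2:9][N:8]1c1c(F)c(F)c(F)c(F)c1F`

The bonds in play are C4-C2, C9-N8, C4-C9 and N8-C2, in `O=[C:2]1[CH2:4][CH2:9][N:8]1c1c(F)c(F)c(F)c(F)c1F>>O=[C:2]=[N:8]c1c(F)c(F)c(F)c(F)c1F.[CH2:4]=[CH2:9]`. As drawn, from left to right, this step is a [2+2] cycloreversion of a beta-lactam to an alkene and an isocyanate. The starting material, `O=[C:2]1[CH2:4][CH2:9][N:8]1c1c(F)c(F)c(F)c(F)c1F`, has a four-membered lactam ring built from C2, C4, C9 and N8. Going round that ring, C2 is the carbonyl carbon, with its oxygen outside the ring; it is bonded to N8 on one side and to the methylene carbon C4 on the other. C4 is bonded to a second methylene carbon, C9, and C9 closes the ring back onto N8. Each methylene carbon carries two hydrogens and no other group. N8 is the lactam nitrogen, and its third bond goes to a pentafluorophenyl group, a six-membered benzene ring with fluorine on all five of the remaining ring carbons, so N8 has no hydrogen. There are two ring bonds to cut, C4-C2 and C9-N8, and they sit opposite each other in the four-membered ring. Cutting them splits the ring into two pairs of atoms, C2 with N8 and C4 with C9, each pair already joined by a bond. C4-C9 rises to a double bond, which gives ethylene, `C=C`. N8-C2 rises to a double bond, which gives `O=[C:2]=[N:8]c1c(F)c(F)c(F)c(F)c1F`: C2 now bears two double bonds, one to its oxygen and one to N8, and N8 keeps the pentafluorophenyl group as its one other partner. Both barriers are electronic energies in the gas phase, counted from the reactant at its lowest located minimum, on geometries from B3LYP-D3(BJ)/def2-SVP. This step's barrier is 53.4 kcal/mol at B3LYP/def2-SVP and 53.7 kcal/mol at B3LYP-D3(BJ)/def2-SVP: it moves by +0.3 kcal/mol. Of its class 42 steps are computed alike: for them that move has a median of 0.0 kcal/mol, and eight of ten lie between -0.4 kcal/mol and +0.3 kcal/mol: this step lies at the upper edge of that span. The class's median move, 0.0 kcal/mol, is small: what counts on a next step of this class computed alike is the allowance: the barrier at B3LYP/def2-SVP with the median added came within 0.4 kcal/mol of the barrier at B3LYP-D3(BJ)/def2-SVP in eight of ten or more of these steps. This step's own sum, 53.4 kcal/mol, misses its barrier at B3LYP-D3(BJ)/def2-SVP by 0.3 kcal/mol: within the allowance.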